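The bicyclic carbon frame and the bromophenyl oxadiazole on its bridgehead stay as they are on both sides of this step. You asked what this ketone and its ruthenium complex must pay to pass it, and here is the step: `CC1(C)[C@@H]2CC[C@@]1(c1nc(-c3ccc(Br)cc3)no1)[C:2](=[O:5])C2.[RuH:1]<-1<-2<-3<-4<-56(<-[cH]7[c]5(C)[cH]1[c]4(C)[cH]3[c]27C)<-[NH2:6]CC[N]6S(=O)(c1ccc(C)cc1)=O>>CC1(C)[C@@H]2CC[C@@]1(c1nc(-c3ccc(Br)cc3)no1)[C@@H:2]([OH:5])C2.[Ru:1]<-1<-2<-3<-4<-56([NH:6]CC[N]6S(=O)(=O)c6ccc(cc6)C)<-[cH]6[c]1(C)[cH]5[c]2([cH]4[c]36C)C`. What happens here is the reduction of a carbonyl group by a ruthenium hydride and the amine bound beside it. At the start Ru1 bears mesitylene and a tosylated ethylenediamine, and Ru1 also holds H1 while N6 holds H6. The neural network potential OrbMol v2 produced energies and geometries. An arrow marks a ligand atom that lends electrons to the metal, and arrows from neighbouring carbons stand together for one side-on hold. As drawn, C2-H1 and O5-H6 form, and Ru1-H1 and N6-H6 break. The two molecules form a single complex at the start and at the end.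

The forecaster had the drawing, the kind of step, the method and a note on the starting form, but no number. The forecaster reasoned that H1 and H6 travelled to the carbonyl in one concerted, uneven step, with hydride transfer to C2 leading and H6 staying mostly on N6 until O5 had become basic enough to take it. It judged that the sulfonyl group made the metal less hydridic but N6-H6 more acidic, with the electron-rich mesitylene ring partly offsetting this while its methyl groups crowded the approach. It reasoned that the strained bicyclic ketone paid little for C2 turning tetrahedral, that the neighbouring quaternary carbon and the methyl-bearing bridge hindered attack, and that the electron-poor oxadiazole ring made C2 more electrophilic and partly compensated for that bulk. It expected a barrier somewhat above that of an unhindered aryl ketone, taking the start as a hydrogen-bonded encounter complex. The forecaster also judged the whole step slightly uphill, trading a metal hydride and an amine bond for a carbon-hydrogen and an oxygen-hydrogen bond, with the alcohol still hydrogen-bonded to the amido nitrogen. It pictured a moderately late saddle for hydride transfer.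

How high is the climb, then? OrbMol v2 was fitted to ωB97M-V/def2-TZVPD, and a small network taught at this level on like steps corrected the electronic energies. Zero-point energy is missing from the electronic energies, and a hydrogen moves in this step. Gas-phase electronic energy is meant, measured from the first minimum. The step passes over a saddle point 22.6 kcal/mol above the start. The start is one located arrangement of the partners, in one conformer, which need not be the lowest. On the barrier the forecaster gave 11.0 kcal/mol, which is 11.6 kcal/mol too low. The second minimum sits 4.3 kcal/mol above the first, and the alcohol side faces a return barrier of 18.3 kcal/mol. The guess for the end minus the start, 3.0 kcal/mol, was 1.3 kcal/mol too low.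

How far has each hydrogen travelled at the transition state? O5-H6 reads 1.57 Å at the top of the barrier, while N6-H6 is 1.07 Å at the top of the barrier. At the top of the barrier O5-C2 stands at 1.28 Å, and at the top of the barrier Ru1-N6 is 2.11 Å. The angle Ru1-H1-C2 measures 148° at the top of the barrier, and the angle N6-H6-O5 is 157° at the top of the barrier. No bond lengths are given for the start and the end, as too few were checked. The path runs through to the alcohol, and it is less sure that no ion pair, with the hydride alone moved, lies on the way behind a saddle point of its own. At the top of the barrier C2-H1 reads 1.33 Å, and on C2-H1 in the transition state the forecaster said 1.53 Å, which is 0.20 Å too long. Ru1-H1 measures 1.85 Å at the top of the barrier, and on Ru1-H1 at the saddle point the forecaster gave 1.73 Å, which is 0.12 Å too short.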